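A: The forecaster had the drawn structures, the list of bonds that change, the level and the medium. It had no number from the calculation. This is the step it was shown: `C=C[C:2](C)([C-:1]=[NH2+:6])[O:3]C>>C=C/[C:2](C)=[C:1](/[O:3]C)[NH2:6]`.

B: What can anyone read off that drawing?

A: On the left, C2 carries the methoxy oxygen O3, a methyl group, a vinyl group and C1. C1 bears a formal negative charge and is double-bonded to N6, which bears a formal positive charge. On the right, O3 stands on C1 and N6 is a neutral amino nitrogen. C1-O3 forms, C2-O3 breaks, C1-C2 rises to a double bond and C1-N6 drops to a single bond.

B: What shape of transition state did the forecaster picture?

A: The forecaster pictured the oxygen bridging C1 and C2 in a three-membered arrangement. It reasoned that the making and breaking of the two bonds would be coupled through that bridge. Both partial bonds should then be long and roughly symmetric. It expected the breaking bond to be slightly shorter because C2 would still hold the oxygen fairly tightly.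

B: And its place along the path?

A: The forecaster judged that a strongly exothermic step with a tight bridged geometry would have its transition state near the middle of the path.

B: How high did it put the climb?

A: The forecaster thought that a shift of this kind would be no easy concerted process. It argued that discharging the internal charge separation and the tertiary allylic site would ease the shift.

B: Now the calculation. How does the path run?

A: The path runs in one stage. Unless something else is named, an energy here is an electronic energy at M06-2X/def2-TZVP on geometries from B3LYP-D3(BJ)/def2-SVP in the gas phase, and a barrier is counted from the minimum at the reactant end of the path.

B: How high is the pass?

A: The calculation gives a 51.4 kcal/mol barrier in electronic energy above the minimum at the reactant end of the path at M06-2X/def2-TZVP//B3LYP-D3(BJ)/def2-SVP in the gas phase. The blind forecast of 21.0 kcal/mol for the barrier in electronic energy above the minimum at the reactant end of the path at M06-2X/def2-TZVP//B3LYP-D3(BJ)/def2-SVP in the gas phase was 30.4 kcal/mol too low.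

B: And between the two ends?

A: Next comes a reaction energy in electronic energy between the minima at the two ends of the path at M06-2X/def2-TZVP//B3LYP-D3(BJ)/def2-SVP in the gas phase that comes to -40.2 kcal/mol.

B: Take the forming bond.

A: Its final value is C1-O3 at 1.37 Å at the product end of the path, while the optimised structure has C1-O3 at 1.94 Å at the transition state. The forecast of 2.05 Å for C1-O3 was 0.11 Å too long, which counts as a hit.

B: The breaking bond?

A: It starts from C2-O3 at 1.43 Å at the reactant end of the path and reaches C2-O3 at 2.01 Å at the transition state. The forecast of 1.95 Å for C2-O3 was 0.06 Å too short, which counts as a hit. But the guess that the breaking bond would be slightly shorter than the forming bond at the transition state does not hold.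

B: What do the bond orders and charges add?

A: The bond orders are of Wiberg's kind, in the IAO basis and the charges are IAO charges, at B3LYP-D3(BJ)/def2-SVP. The optimised structure carries a C1-N6 bond order of 1.41 at the transition state and a C1-C2 bond order of 1.30. For the anionic carbon of the drawing, the calculation has C1 with a charge of -0.16 e at the reactant end of the path and C1 with a charge of -0.07 e at the transition state.

B: How far have the two bonds to oxygen come?

A: C1-O3 has made 42% of its change in bond order, and C2-O3 has made 64% of its change in bond order. The two forming and breaking bonds have made 53% of their change in bond order on average. The blind forecast that the transition state would be central holds: this is a central transition state.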